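How high is the barrier of the step `C1[CH:4]=[CH:3][CH:8]=[CH:1]1.COC(=O)[C:7]#[C:9]C(F)(F)F>>COC(=O)[C:7]1=[C:9](C(F)(F)F)[C@@H:1]2C[C@H:4]1[CH:3]=[CH:8]2`, and what does that number become at other levels of theory and in other media?

On the alkyne, C7 carries the ester group and C9 carries the trifluoromethyl group, and these two carbons share the triple bond. In the five-membered ring, the diene runs through C4, C3, C8 and C1, and its two ends, C1 and C4, are both bonded to the methylene carbon of the ring. The new bonds C4-C7 and C1-C9 form. C3-C8 rises to a double bond, C4-C3 and C8-C1 drop to single bonds, and C7-C9 goes from triple to double. At the transition state the reacting atoms form a ring of six atoms.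

The step drawn here, read from left to right, is a Diels-Alder reaction with an alkyne as the dienophile.

Turning an acyl group about its bond to the alkyne carbon can give more than one saddle point, and only one of them is given here, so its barrier is not shown to be the lowest; in a check of twelve reactions of ester and ketone alkynes (b3lyp-d3bj with def2-svp, three starts each, one group turned) two or three were found, the next about as high as the lowest on ten.

The forecaster reasoned that both groups on the alkyne pull electron density out of the triple bond. It concluded that this should make the alkyne a good acceptor toward the diene. The forecaster also reasoned that the ring locks the diene in the reactive planar conformation, so little distortion energy should be needed. Both points should keep the barrier low. For the reaction energy, the forecaster argued that two new carbon-carbon sigma bonds should outweigh the two pi bonds they replace. It expected the bicyclic framework and a loss of the ester's conjugation to give back part of that gain, though it was mistaken about that loss, since the ester stays conjugated with the C7-C9 double bond in the product. The result should still be a strongly negative reaction energy.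

Now the barrier itself. Unless something else is named, barriers are counted from the separated molecules and given in electronic energy, in the gas phase, at ωB97M-V/def2-TZVP//B3LYP-D3(BJ)/def2-SVP. The calculation finds an 8.8 kcal/mol barrier in electronic energy above the separated molecules at ωB97M-V/def2-TZVP//B3LYP-D3(BJ)/def2-SVP in the gas phase. The blind forecast of 10.0 kcal/mol for the barrier in electronic energy above the separated molecules at ωB97M-V/def2-TZVP//B3LYP-D3(BJ)/def2-SVP in the gas phase was 1.2 kcal/mol too high, which counts as a hit.

The next question is what other levels make of the same structures. Keeping the structures of the saddle point and of the minima on both sides as B3LYP-D3(BJ)/def2-SVP gave them, the barrier in electronic energy above the separated molecules in the gas phase is 3.5 kcal/mol at B3LYP-D3(BJ)/def2-SVP, 2.6 kcal/mol at B3LYP-D3(BJ)/6-31G(d), 6.6 kcal/mol at M06-2X/6-311+G(d,p), 6.0 kcal/mol at M06-2X/6-31G(d) and 8.8 kcal/mol at ωB97M-V/def2-TZVP.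

Three of these levels can then be set against the level of the geometries. In electronic energy in the gas phase, the change from B3LYP-D3(BJ)/def2-SVP to B3LYP-D3(BJ)/6-31G(d)//B3LYP-D3(BJ)/def2-SVP moves the barrier, counted from the separated molecules, by 0.9 kcal/mol: the two values count as about the same. In electronic energy in the gas phase, the change from B3LYP-D3(BJ)/def2-SVP to M06-2X/6-31G(d)//B3LYP-D3(BJ)/def2-SVP raises the barrier, counted from the separated molecules, by 2.5 kcal/mol. In electronic energy in the gas phase, the change from B3LYP-D3(BJ)/def2-SVP to M06-2X/6-311+G(d,p)//B3LYP-D3(BJ)/def2-SVP raises the barrier, counted from the separated molecules, by 3.1 kcal/mol.

The medium comes last, with two continuum models for each of two solvents. Going from the gas phase to a conductor-like polarizable continuum model of toluene at B3LYP-D3(BJ)/def2-SVP, in electronic energy, moves the barrier, counted from the separated molecules, by 0.3 kcal/mol: the two values count as about the same. Going from the gas phase to the SMD (solvation model based on density) continuum model of toluene at B3LYP-D3(BJ)/def2-SVP, in electronic energy, moves the barrier, counted from the separated molecules, by 0.7 kcal/mol: the two values count as about the same. Going from the gas phase to a conductor-like polarizable continuum model of acetonitrile at B3LYP-D3(BJ)/def2-SVP, in electronic energy, moves the barrier, counted from the separated molecules, by 0.7 kcal/mol: the two values count as about the same. Going from the gas phase to the SMD (solvation model based on density) continuum model of acetonitrile at B3LYP-D3(BJ)/def2-SVP, in electronic energy, moves the barrier, counted from the separated molecules, by 0.0 kcal/mol: the two values count as about the same.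

What remains is where the step leads. The step ends with a -40.6 kcal/mol reaction energy in electronic energy between the minima at the two ends of the path at ωB97M-V/def2-TZVP//B3LYP-D3(BJ)/def2-SVP in the gas phase. Beside it stands a -37.7 kcal/mol reaction energy in electronic energy between the minima at the two ends of the path at B3LYP-D3(BJ)/def2-SVP in the gas phase. The calculation also reports a -47.5 kcal/mol reaction energy in electronic energy between the separate, relaxed molecules of the two sides at ωB97M-V/def2-TZVP//B3LYP-D3(BJ)/def2-SVP in the gas phase. The blind forecast of -40.0 kcal/mol for the reaction energy in electronic energy between the separate, relaxed molecules of the two sides at ωB97M-V/def2-TZVP//B3LYP-D3(BJ)/def2-SVP in the gas phase was 7.5 kcal/mol too high.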